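Here is the problem on our whiteboard: `C=[C:6](/[CH:4]=[CH:7]\O)[CH:3](N)[NH2:9]>>[H]/[N:9]=[CH:3]\N.C=[C:6]=[CH:4][CH2:7]O`. How high is the barrier above the reactant, and where between the two sides does the transition state stand? The convention for the answer comes next. The RGD1 data set gives the saddle point and the energies: electronic energies at B3LYP-D3/TZVP in the gas phase, each side as the set optimised it, each molecule on its own. Ours, on the set's geometries, are the bond orders (Wiberg, IAO basis) and the IAO charges, at B3LYP-D3(BJ)/def2-SVP. The set assigned the saddle point to this reaction with a trained classifier, and it reports no path followed from it at a DFT level.

We read the structures as drawn. In the reactant C3 carries two amino groups and is bonded to C6; N9 holds H9; C4 and C7 share a double bond, and C7 bears the hydroxyl group. On the product side there are two molecules. C3-C6 breaks and N9-H9 breaks, while C7-H9 forms. C3-N9 rises to a double bond, C6-C4 rises to a double bond, and C7-C4 drops to a single bond. The reacting atoms C3, N9, H9, C7, C4 and C6 form a ring of six atoms at the transition state.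

How far has each of the three bonds come at the saddle point? In the optimised structure we find lengths of 1.55 Å for C7-H9 and 1.18 Å for N9-H9 and 2.55 Å for C3-C6 at the transition state. On the shares: C3-C6 stands at 78% of its change in bond order, N9-H9 stands at 36% of its change in bond order, and C7-H9 stands at 31% of its change in bond order. What does that mean for the carbon-carbon bond against the two bonds to hydrogen? C3-C6 is further along than N9-H9 at the transition state, and C3-C6 is further along than C7-H9 at the transition state.

Where does the saddle point stand as a whole? On the average, the three forming and breaking bonds have made 48% of their change in bond order on average at the transition state, and the saddle point is central.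

Now, how high is it? The calculation gives a barrier of 56.2 kcal/mol above the reactant. For the two sides we have a reaction energy that comes to 25.4 kcal/mol. The way back shows a 30.8 kcal/mol reverse barrier above the separate products.

Answer: a barrier of 56.2 kcal/mol above the reactant at B3LYP-D3/TZVP; a central transition state.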